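Take the groups at the reacting atoms in `CC(=O)N(C)[C:6](=[CH2:4])[CH-:8][N+:9]#[C:2]C>>CC(=O)N(C)[C:6]1=[CH:8][N:9]=[C:2](C)[CH2:4]1`. C2 carries a methyl group, and that is its only substituent. C6 carries an amide nitrogen, which in turn holds a methyl group and an acetyl group. C4 is a methylene end with two hydrogens, and C8 bears one hydrogen. As drawn, from left to right, this step is a 1,5-electrocyclisation of a C-vinyl nitrile ylide.

The reactant, `[CH2:4]=[C:6]([CH-:8][N+:9]#[C:2]C)N(C)C(C)=O`, is an open-chain molecule, and its reacting atoms run C4, C6, C8, N9, C2 along the chain. C4 is double-bonded to C6, C6 is single-bonded to C8, C8 is single-bonded to N9, and N9 is triple-bonded to C2. As drawn, the molecule has two formal charges: a negative one on C8 and a positive one on N9. Overall it is neutral. The two ends of the chain are C4 and C2, with the methylene end at one side and the methyl-bearing carbon at the other.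

The new bond joins these two ends: C2-C4 forms. C6-C4 drops to a single bond. C8-C6 rises to a double bond. C2-N9, a triple bond as drawn in the reactant, is a double bond in the product. The acetyl group, the methyl group on the amide nitrogen and the methyl group on C2 are outside these changes, and each stays on the atom that held it. No atom is lost or gained, so the product is an isomer of the reactant.

The product, `CC(=O)N(C)[C:6]1=[CH:8][N:9]=[C:2](C)[CH2:4]1`, has a five-membered ring of four carbons and one nitrogen and carries neither formal charge; C4 is now a ring methylene between C2 and C6.

Both barriers count from the reactant at its lowest located minimum, at B3LYP-D3(BJ)/def2-SVP, with geometries and harmonic frequencies of that level, as an ideal gas at 298.15 K and 1 atm; in this class one molecule passes through the saddle point. The Gibbs free energy of activation is the electronic barrier plus the changes in zero-point energy and thermal enthalpy, plus the entropy term, which is minus the temperature times the change in entropy. A correction of +1.8 kcal/mol leads from 11.1 kcal/mol in electronic energy to 12.9 kcal/mol in free energy. By itself the entropy term is +2.5 kcal/mol: on one molecule's way to the saddle point, translation and nearly all rotation stay as they were. Over 66 counted reactions of the class: a median of +0.7 kcal/mol, -0.2 kcal/mol to +1.0 kcal/mol for four in five; here it lies over that range. Adding 0.7 kcal/mol to the electronic barrier of each of these reactions gave the one in free energy to within 0.9 kcal/mol in at least four cases in five: the margin to keep. For this reaction the sum is 11.8 kcal/mol, the computed barrier 12.9 kcal/mol: a gap of 1.1 kcal/mol, outside the margin.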